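Start with what the forecaster could see, and with what it could not. The forecaster saw the structures, the bonds that change, the level, the medium and what was asked. It saw no number of the calculation. You sit in the same seat for a moment, and here is the drawing you share with it: `CC(C)C[C:2]1=[C:8](C)[CH2:4][S@@:1](=O)[O:6][CH2:3]1>>CC(C)C[C:2]([C:8](C)=[CH2:4])=[CH2:3].O=[S:1]=[O:6]`.

Read the left side with me. The ring has six atoms: S1, O6, C3, C2, C8 and C4. C2 and C8 share the ring double bond. C2 bears the isobutyl group, C8 bears a methyl group, and S1 carries one oxygen outside the ring. The step drawn here, read from left to right, is a retro-hetero-Diels-Alder loss of sulfur dioxide from a sultine to a diene. Which bonds go? C4-S1 and C3-O6 break. On the right side, C4-C8 rises to a double bond, C2-C3 rises to a double bond and C8-C2 drops to a single bond, while O6-S1 rises to a double bond in the sulfur dioxide.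

How far should each breaking bond stretch? The forecaster reasoned that C4-S1 would begin long and weak, and that it should be the most stretched at the transition state. The shorter and stronger C3-O6 should stretch by a smaller fraction. From these two thoughts it guessed a length for each bond. How high should the climb be? The forecaster reasoned that sulfur dioxide would be a very good leaving fragment. It argued that the methyl and isobutyl groups should lower the barrier slightly. From this it inferred a figure for the barrier. And the look of the transition state? The forecaster expected a central one.

Now let the calculation speak, and take its convention with you: unless the sentence names something else, read every energy as enthalpy at ωB97M-V/def2-TZVP on geometries from B3LYP-D3(BJ)/def2-SVP in the gas phase and every barrier as measured from the reactant at its lowest located minimum. This step's numbers are for its exo transition state, which lies above the endo one. How high is the climb, then? The calculation gives a 26.2 kcal/mol barrier above the reactant at its lowest located minimum, in enthalpy at ωB97M-V/def2-TZVP//B3LYP-D3(BJ)/def2-SVP in the gas phase. The blind forecast of 24.0 kcal/mol for the barrier in enthalpy above the reactant at its lowest located minimum at ωB97M-V/def2-TZVP//B3LYP-D3(BJ)/def2-SVP in the gas phase turned out 2.2 kcal/mol too low. Next comes a reaction energy that comes to 8.4 kcal/mol between the separate, relaxed molecules of the two sides, in enthalpy at ωB97M-V/def2-TZVP//B3LYP-D3(BJ)/def2-SVP in the gas phase.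

What of the path itself? The path runs in one stage. Look at the carbon-sulfur bond now. The optimised structures have C4-S1 at 1.89 Å at the reactant end of the path and C4-S1 at 2.27 Å at the transition state. The forecast of 2.45 Å for C4-S1 turned out 0.18 Å too long. On to the carbon-oxygen bond, where you find C3-O6 at 1.44 Å at the reactant end of the path and C3-O6 at 1.99 Å at the transition state. The forecast of 1.95 Å for C3-O6 turned out 0.04 Å too short, which counts as a hit. But the guess that C4-S1 would stretch the most did not hold: C3-O6 stretches by the larger fraction.

Length is one gauge and bond order another, with one convention to note: by bond order is meant the Wiberg bond order in the IAO basis, by charge the IAO charge, at B3LYP-D3(BJ)/def2-SVP. The bond order of C4-S1 at the transition state, 0.43, and that of C3-O6, 0.38, are about the same. Along the path C3-O6 and C4-S1 change together. You can put a percentage on each: C4-S1 has made 53% of its change in bond order at the transition state, and C3-O6 has made 59% of its change in bond order. The two breaking bonds have made 56% of their change in bond order on average. Around the carbon part of the ring the calculation shows a C4-C8 bond order of 1.37, a C2-C3 bond order of 1.40 and a C8-C2 bond order of 1.37. In the sulfur fragment you read an O6-S1 bond order of 1.10.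

What do the charges do? O6 carries -0.56 e on O6 at the reactant end of the path, then -0.68 e on O6 at the transition state. Its neighbour C3 carries -0.06 e on C3 at the reactant end of the path, then -0.13 e on C3 at the transition state. S1 carries 1.23 e on S1 at the reactant end of the path, then 1.25 e on S1 at the transition state. Its neighbour C4 carries -0.41 e on C4 at the reactant end of the path, then -0.36 e on C4 at the transition state.

How even is the breaking of the two bonds? The calculation reports a synchronicity of 0.95 at the transition state. And the look of the saddle point as a whole? The blind forecast that the transition state would be central holds: this is a central transition state.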